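I start with the drawing: `[C@H]1(CC[C@H](C)[C@H]2C(C1)=C(C)C(=O)C2)[C:4](C(OCCCBr)=O)=[CH2:1].[CH:9]1CCCCC1>>C12C[C@@H](CC[C@H](C)[C@@H]1CC(C=2C)=O)[C:4]([CH2:1][CH:9]1CCCCC1)C(=O)OCCCBr`. C1 is a bare methylene end, and C4 is its partner in the double bond. C4 carries two things: the ester group, with its three-carbon chain ending in bromine, and a ring carbon of the substrate. C9 is the radical carbon of the cyclohexyl radical, with two ring carbons and one hydrogen on it.

As drawn, the step is an addition of a carbon radical to the methylene carbon of an alkene that bears a carbonyl group.

I list the changes. C1-C9 forms. C1-C4 falls to a single bond. No drawn bond breaks. In the product, C4 is the radical carbon, and the ester group stays on it.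

Now I put my questions. How long is C1-C9 at the saddle? How much has C1-C4 stretched there? What is the barrier? Where does the energy of the product lie?

I take the double bond as my reference, with a C1-C4 separation of 1.33 Å at the path's start. Next I look at the forming bond, with C1-C9 measuring 2.36 Å at the transition state, beside C1-C4 at 1.35 Å at the saddle. The other side of the step has C1-C9 of length 1.55 Å at the path's product end and C1-C4 measuring 1.49 Å at the path's product end.

Now I turn to energy. The energies and coordinates come from the neural network potential OrbMol v2. For all that comes, numbers mean gas-phase electronic energy, measured from the complex of the two partners. The climb comes out as a 2.5 kcal/mol barrier. Last, I write down a -30.3 kcal/mol reaction energy, from one end of the path to the other for the step. Just one starting arrangement and conformer of the partners was followed. The potential was fitted to ωB97M-V/def2-TZVPD.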